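When two molecules close a five-membered ring through one new carbon-carbon bond and one new carbon-oxygen bond, which of the two leads along the path? The reaction as drawn is `CC(=O)[C:7](C(C)=O)=[S+:9][O-:3].CS[CH:4]=[CH2:8]>>CS[C@H:4]1[O:3][S:9][C:7](C(C)=O)(C(C)=O)[CH2:8]1`. As drawn, from left to right, this step is a 1,3-dipolar cycloaddition of a sulfine (a thiocarbonyl oxide) to an alkene. Partner A is `CC(=O)[C:7](=[S+:9][O-:3])C(C)=O`, which bears O3, C7 and S9, and partner B is `[CH2:8]=[CH:4]SC`, which bears C4 and C8. In partner A, C7 carries two acetyl groups and a double bond to S9; S9 bears a formal positive charge, and O3, attached to it, a formal negative one. In partner B, C4 carries the methylthio group and C8 is the methylene end. Two bonds form: C7-C8 and O3-C4. C7-S9 and C8-C4 each drop to a single bond. The product holds a ring of O3, S9, C7, C8 and C4.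

How far apart are the reacting atoms at the top of the path? The exo saddle point shows C7-C8 at 2.07 Å and O3-C4 at 2.42 Å at the transition state. The finished ring has a C7-C8 distance of 1.54 Å at the product end of the path and an O3-C4 distance of 1.41 Å. Here, by bond order is meant the Wiberg bond order in the IAO basis, by charge the IAO charge, at B3LYP-D3(BJ)/def2-SVP. Which bond has come further? The bond order of O3-C4 at the transition state, 0.22, is smaller than that of C7-C8, 0.46. Measured as progress, C7-C8 has covered 46% of the way to its product bond order at the transition state, and O3-C4 has covered 23% of the way to its product bond order. Along the path O3-C4 lags behind C7-C8. Does an intermediate interrupt the path? The path runs in one stage, with a synchronicity of 0.66 at the transition state. Where between reactants and product does the saddle point lie? The transition state is early, and the two forming bonds have made 34% of their change in bond order on average at the transition state.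

Electrons also pass between the molecules, and the question is in which direction. In the calculation, partner B has given up 0.27 e of charge at the transition state, and partner A has taken up 0.27 e of charge at the transition state.

The energies come next, and the level is ωB97M-V/def2-TZVP//B3LYP-D3(BJ)/def2-SVP in the gas phase, the energies are given in electronic energy with zero-point energy and a barrier is counted from the separated molecules, unless something else is named. What does it cost to bend each partner into shape? The electronic distortion energy of partner A at B3LYP-D3(BJ)/def2-SVP in the gas phase, 19.0 kcal/mol, is larger than that of partner B, 6.4 kcal/mol. Once the attraction between the bent partners enters, the 19.0 kcal/mol of electronic energy to distort partner A, the 6.4 kcal/mol of electronic energy to distort partner B and the electronic interaction energy of -23.0 kcal/mol between them add up to the barrier of 2.4 kcal/mol in electronic energy above the separated molecules at B3LYP-D3(BJ)/def2-SVP in the gas phase. How high is the climb at the home level? The calculation gives a barrier of 14.7 kcal/mol above the separated molecules, in electronic energy with zero-point energy at ωB97M-V/def2-TZVP//B3LYP-D3(BJ)/def2-SVP in the gas phase. Where does the step end? It closes with a -34.8 kcal/mol reaction energy between the separate, relaxed molecules of the two sides, in electronic energy with zero-point energy at ωB97M-V/def2-TZVP//B3LYP-D3(BJ)/def2-SVP in the gas phase.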